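I begin with what the forecaster had. It could see the structures, the bonds that change, the level and the medium. It could not see a single number from the calculation: no energy, no length, no bond order. I look at the same drawing now and take it atom by atom.

The step is `[CH:7]#[N+:4][S-:2].C[C:3](C)=[CH:8]c1ccccc1F>>C[C:3]1(C)[CH:7]=[N:4][S:2][C@@H:8]1c1ccccc1F`.

The step drawn here, read from left to right, is a 1,3-dipolar cycloaddition of a nitrile sulfide to an alkene.

Partner A is `[CH:7]#[N+:4][S-:2]`, which bears S2, N4 and C7, and partner B is `C[C:3](C)=[CH:8]c1ccccc1F`, which bears C3 and C8.

I read partner A from one end to the other. C7 holds one hydrogen and is triple-bonded to N4. N4 is joined to S2. N4 carries a formal plus charge, and S2 carries a formal minus charge. Now partner B. C3 holds two methyl groups and is double-bonded to C8. C8 holds one hydrogen and a benzene ring, with a fluorine on the ring atom next to the attachment.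

Which bonds must change? Two bonds form: C7-C3 and S2-C8. As drawn, C3-C8 drops to a single bond, and C7-N4 goes from a triple to a double bond. The product has a five-membered ring with one sulfur and one nitrogen in it. That much is plain from the drawing.

What would the forecaster make of this? The forecaster reasoned that the two methyl groups on C3 would push electron density toward C8. It thought that C8 would then be the more nucleophilic alkene carbon. The forecaster judged that pairing C8 with the sulfur end would be a poor electronic match. It also expected the two methyl groups to get in the way of the C7-C3 contact. The forecaster expected both effects to raise the barrier. For the lengths, the forecaster reasoned that sulfur bonds were intrinsically long. It expected both forming bonds to stay long at the transition state. The forecaster assumed moderate bond formation and a moderately exothermic ring closure. That should put the transition state at the centre of the path.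

Now the calculation. I take geometry, then progress, then orbitals and charge, then energy.

I anchor the carbon-carbon contact. The path finishes with a C7-C3 distance of 1.52 Å at the product end of the path. The optimised saddle point has a C7-C3 distance of 2.19 Å at the transition state. The forecast of 2.42 Å for C7-C3 was 0.23 Å too long.

Then the sulfur side. Here the ring closes with an S2-C8 distance of 1.86 Å at the product end of the path. The same saddle point carries an S2-C8 distance of 2.96 Å at the transition state. The forecast of 2.45 Å for S2-C8 was 0.51 Å too short.

I need a measure of progress. By bond order is meant the Wiberg bond order in the IAO basis, by charge the IAO charge, at B3LYP-D3(BJ)/def2-SVP. The new contacts stand at a bond order of 0.29 for C7-C3 at the transition state and a bond order of 0.20 for S2-C8. The bonds of the old framework stand at a bond order of 2.22 for C7-N4 and a bond order of 1.53 for C3-C8. Measured as a distance travelled, C7-C3 has covered 30% of the way to its product bond order, and S2-C8 has covered 20% of the way to its product bond order. The two forming bonds have made 25% of their change in bond order on average. The blind forecast that the transition state would be central does not hold: the transition state is early.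

What does the path look like as a whole? Along the path the bonds change in one stage. Along the path C7-C3 changes before S2-C8. The structure has a synchronicity of 0.81 at the transition state.

I look at the frontier orbitals of the two partners. The gap from the HOMO of partner A to the LUMO of partner B at B3LYP-D3(BJ)/def2-SVP, 5.4 eV, and the gap from the HOMO of partner B to the LUMO of partner A at B3LYP-D3(BJ)/def2-SVP, 5.4 eV, are about the same. Charge comes next. Between the two molecules, partner B has given up 0.05 e of charge at the transition state, and partner A has taken up 0.05 e of charge at the transition state.

Now the energy. What follows is electronic energy at ωB97M-V/def2-TZVP on geometries from B3LYP-D3(BJ)/def2-SVP in the gas phase wherever nothing else is named, with each barrier counted from the separated molecules.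

I ask what it costs to bend the molecules. The electronic distortion energy of partner A at B3LYP-D3(BJ)/def2-SVP in the gas phase, 13.1 kcal/mol, is larger than that of partner B, 7.4 kcal/mol. Against that cost stands an electronic interaction energy of -14.5 kcal/mol between the two distorted partners at the transition state at B3LYP-D3(BJ)/def2-SVP in the gas phase.

I look at the whole step. The balance from one side to the other is a reaction energy of -51.8 kcal/mol in electronic energy between the separate, relaxed molecules of the two sides at ωB97M-V/def2-TZVP//B3LYP-D3(BJ)/def2-SVP in the gas phase.

Last comes the climb. One figure for it is a 6.1 kcal/mol barrier in electronic energy above the separated molecules at B3LYP-D3(BJ)/def2-SVP in the gas phase. The figure I commit to is a 12.0 kcal/mol barrier in electronic energy above the separated molecules at ωB97M-V/def2-TZVP//B3LYP-D3(BJ)/def2-SVP in the gas phase. The blind forecast of 19.0 kcal/mol for the barrier in electronic energy above the separated molecules at ωB97M-V/def2-TZVP//B3LYP-D3(BJ)/def2-SVP in the gas phase was 7.0 kcal/mol too high.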